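How high is the barrier of the step `COC(=O)[N-:2]/[N+:6](C)=[N:1]/C.c1cc([C:4]#[CH:7])co1>>COC(=O)[N:2]1[N:6](C)[N:1](C)[C:4](c2ccoc2)=[CH:7]1`, and what does that number depend on?

In `C/[N:1]=[N+:6](\C)[N-:2]C(=O)OC` the ester group sits on N2, with methyl groups on N6 and N1. N2 bears the formal negative charge and N6 the formal positive charge. In `[CH:7]#[C:4]c1ccoc1` the furan ring sits on C4, while C7 carries a hydrogen. Two bonds form, N1-C4 and N2-C7. N1-N6 drops to a single bond, and C4-C7 drops to a double bond. The product holds a ring of five atoms. The step drawn here, read from left to right, is a 1,3-dipolar cycloaddition of an azimine to an alkyne.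

One would expect the ester group on N2 to spread the negative charge of the dipole and make it less reactive. The forecaster reasoned that the dipole was intrinsically high in energy, and that this should outweigh the effect of the ester group on the barrier. For the reaction energy, the forecaster reasoned that two new nitrogen-carbon sigma bonds would replace a carbon-carbon pi bond, the nitrogen-nitrogen pi bond and the charge separation of the dipole. The forecaster expected a strongly downhill step, and it thought the instability of the azimine would add to that.

In what follows, barriers are counted from the separated molecules; unless something else is named they are given in electronic energy, in the gas phase, at ωB97M-V/def2-TZVP//B3LYP-D3(BJ)/def2-SVP. The calculation gives an 11.5 kcal/mol barrier in electronic energy above the separated molecules at ωB97M-V/def2-TZVP//B3LYP-D3(BJ)/def2-SVP in the gas phase. The blind forecast of 13.0 kcal/mol for the barrier in electronic energy above the separated molecules at ωB97M-V/def2-TZVP//B3LYP-D3(BJ)/def2-SVP in the gas phase came out 1.5 kcal/mol too high, which counts as a hit.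

The next kind of energy on the way shows a 12.3 kcal/mol barrier in electronic energy with zero-point energy above the separated molecules at ωB97M-V/def2-TZVP//B3LYP-D3(BJ)/def2-SVP in the gas phase. Enthalpy comes out as a 12.0 kcal/mol barrier in enthalpy above the separated molecules at ωB97M-V/def2-TZVP//B3LYP-D3(BJ)/def2-SVP in the gas phase. The free energy brings a 25.2 kcal/mol barrier in free energy (harmonic, 1 atm) above the separated molecules at ωB97M-V/def2-TZVP//B3LYP-D3(BJ)/def2-SVP in the gas phase. Treating the low modes after Grimme brings a 26.2 kcal/mol barrier in free energy (low modes after Grimme, 1 atm) above the separated molecules at ωB97M-V/def2-TZVP//B3LYP-D3(BJ)/def2-SVP in the gas phase.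

The standard state of a free energy for dissolved species is the reference concentration at which each species is taken to stand. On that footing the harmonic treatment shows a 23.3 kcal/mol barrier in free energy (harmonic, 1 M) above the separated molecules at ωB97M-V/def2-TZVP//B3LYP-D3(BJ)/def2-SVP in the gas phase. The treatment after Grimme on the same footing shows a 24.3 kcal/mol barrier in free energy (low modes after Grimme, 1 M) above the separated molecules at ωB97M-V/def2-TZVP//B3LYP-D3(BJ)/def2-SVP in the gas phase.

The count can also start from the complex that the two partners form, the minimum at the reactant end of the path. From that minimum the climb comes to a 19.7 kcal/mol barrier in electronic energy above the complex of the two partners at ωB97M-V/def2-TZVP//B3LYP-D3(BJ)/def2-SVP in the gas phase. With the low modes after Grimme, the same zero yields a 21.3 kcal/mol barrier in free energy (low modes after Grimme, 1 atm) above the complex of the two partners at ωB97M-V/def2-TZVP//B3LYP-D3(BJ)/def2-SVP in the gas phase.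

The path ends with a -45.3 kcal/mol reaction energy in electronic energy between the minima at the two ends of the path at B3LYP-D3(BJ)/def2-SVP in the gas phase. The step has a -46.9 kcal/mol reaction energy in electronic energy between the minima at the two ends of the path at ωB97M-V/def2-TZVP//B3LYP-D3(BJ)/def2-SVP in the gas phase. The step also has a -64.5 kcal/mol reaction energy in electronic energy between the separate, relaxed molecules of the two sides at ωB97M-V/def2-TZVP//B3LYP-D3(BJ)/def2-SVP in the gas phase. The blind forecast of -48.0 kcal/mol for the reaction energy in electronic energy between the separate, relaxed molecules of the two sides at ωB97M-V/def2-TZVP//B3LYP-D3(BJ)/def2-SVP in the gas phase came out 16.5 kcal/mol too high.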